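Let's go through this one together, and start with the drawing in front of you: `CCOc1ccc[c:3]([N:7]=[N+:1]=[N-:9])[n:8]1>>CCOc1ccc[c:3]2[n:7][n:1][n:9][n:8]12`. On the left you have a six-membered ring with one ring nitrogen and two substituents. That ring nitrogen is N8. Its two ring neighbours are both carbons, and each of them bears a substituent. On one side, C3 carries the azide group, a chain of three nitrogens that runs N7, N1, N9. N7 is the atom joined to C3, N1 in the middle has the formal positive charge, and N9 at the free end has the formal negative charge. On the other side of N8, the ring carbon carries an ethoxy group, joined through its oxygen. Now count along the atoms: from N9 you pass through N1, N7 and C3 to reach N8.

Turn to the right-hand side. There the six-membered ring has a second ring fused onto it, and that new ring has five members. Its atoms are C3, N7, N1, N9 and N8. The ethoxy group is still in place on its carbon, and the formal charges are gone. One bond is drawn as new: N8-N9 forms, and it closes the ring.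

The step drawn here, read from left to right, is an azide-tetrazole ring closure.

We are about to walk along the path, and you need two conventions for that walk. The level is B3LYP-D3(BJ)/def2-SVP in the gas phase, the energies are given in electronic energy and a barrier is counted from the minimum at the reactant end of the path, unless something else is named. By bond order is meant the Wiberg bond order in the IAO basis.

Keep your eye on N8-N9. The point at 26% of the stretch of the path in which the bonds change has an electronic energy at B3LYP-D3(BJ)/def2-SVP in the gas phase of 20.2 kcal/mol above the minimum at the reactant end of the path, with 2.19 Å for N8-N9 (bond order 0.22).

Where does the transition state lie? The transition state is reached at 54% of the stretch of the path in which the bonds change.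

How high does the climb go? The calculation finds a barrier of 23.4 kcal/mol at B3LYP-D3(BJ)/def2-SVP in the gas phase, in electronic energy, above the minimum at the reactant end of the path. Beside that stands a barrier of 22.5 kcal/mol at ωB97M-V/def2-TZVP//B3LYP-D3(BJ)/def2-SVP in the gas phase, in electronic energy, above the minimum at the reactant end of the path.

Is this transition state early, central or late? Judged by how far the bond change has come at the transition state, 44% (under 40% early, over 60% late), the transition state is central; the per cent of the stretch says where it lies on the way, which is another measure.

And where on the way is N8-N9 half changed? N8-N9 is half changed at 59% of the stretch of the path in which the bonds change.

The path runs in one stage.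

Look once more at the distance between N8 and N9, now on the far side of the saddle point. The point at 75% of the stretch of the path in which the bonds change has an electronic energy at B3LYP-D3(BJ)/def2-SVP in the gas phase of 20.6 kcal/mol above the minimum at the reactant end of the path, with 1.67 Å for N8-N9 (bond order 0.80). The path goes on beyond the point at 75% of that stretch: the energy there is still 11.0 kcal/mol above the minimum at the product end of the path. The step has a 9.6 kcal/mol reaction energy at B3LYP-D3(BJ)/def2-SVP in the gas phase, in electronic energy, between the minima at the two ends of the path.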